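`CC(C)(C)[C:8]1=[C:7](c2ccco2)[C:2](=[O:3])[C:10](=[O:9])[O:5]1>>CC(C)(C)[C:8]([C:7](c1ccco1)=[C:2]=[O:3])=[O:5].[C-:10]#[O+:9]`

`CC(C)[C:7]1=[C:8](C(C)(C)C)[O:5][C:10](=[O:9])[C:2]1=[O:3]>>CC(C)[C:7]([C:8](C(C)(C)C)=[O:5])=[C:2]=[O:3].[C-:10]#[O+:9]`

Taken from left to right as drawn, the one reaction is a loss of carbon monoxide from a furan-2,3-dione to an alpha-oxoketene and so is the other.

The single change between the two reactions is the group on C7: a 2-furyl group in the 2-furyl member, an isopropyl group in the isopropyl member. On the left-hand side of each reaction stands one molecule, a five-membered ring of one oxygen and four carbon atoms with two adjacent carbonyl groups. In this ring, O5 is bonded to C8 and C10, C10 to C2, C2 to C7, and C7 to C8 by a double bond; O9 stands on C10 and O3 on C2. The right-hand side of each reaction holds two molecules: the open-chain alpha-oxoketene, with O5 as a carbonyl oxygen on C8 and the chain C7, C2, O3 as the ketene, and carbon monoxide, made of C10 and O9. In both members O5-C10 breaks and C10-C2 breaks, and the ring is gone. No new pair of atoms is bonded on the right-hand side. O5-C8 rises to a double bond, C2-C7 rises to a double bond, C7-C8 drops to a single bond, and C10-O9 rises to a triple bond. The changed group sits on C7 on both sides, so it stands on an atom whose bonds change, next to C2 and C8. On the left-hand side it is on a ring carbon; on the right-hand side it is on the ketene carbon that bears the C8 carbonyl group.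

For both members the reaction energy is taken between the separate, relaxed molecules of the two sides, right-hand side less left-hand side; the level B3LYP-D3(BJ)/def2-SVP and electronic energy are common to the four reaction energies; the same structures, those optimised in the gas phase, are used in both media; two reaction energies within 1.0 kcal/mol of each other are too close to call; otherwise the more negative one is named as the lower.

In the gas phase the 2-furyl member shows a reaction energy of 24.6 kcal/mol, the isopropyl member one of 20.7 kcal/mol; the isopropyl member's reaction energy is the lower of the two, by 3.9 kcal/mol.

The 2-furyl member's reaction energy in a conductor-like polarizable continuum model of acetonitrile amounts to 25.8 kcal/mol, the isopropyl member's to 22.9 kcal/mol: a difference of 2.9 kcal/mol, and the isopropyl member lies lower.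

Run the isopropyl member's reaction forwards and the 2-furyl member's backwards, on paper: the energy of that exchange is the isopropyl member's reaction energy less the 2-furyl member's.

As the medium changes, the 2-furyl member's reaction energy shifts by +1.2 kcal/mol, the isopropyl member's by +2.2 kcal/mol; the difference between the two changes by 1.0 kcal/mol, from -3.9 kcal/mol to -2.9 kcal/mol.

From 235 reactions of this class 341 pairs were formed and counted: 0.4 kcal/mol is the median size of a difference's change, 1.7 kcal/mol that of a reaction energy's shift; in eight pairs out of ten the change is 1.0 kcal/mol or less; ranking is possible in the gas phase for 196 pairs: in the conductor-like model of acetonitrile the ranking comes out the same in 185, opposite in 1, too close to call in 10; this pair was itself counted.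

For a pair of the class that was not counted, take the difference as it stands in the gas phase and use that value in the conductor-like model of acetonitrile: eight pairs out of ten stay within 1.0 kcal/mol; the ranking is kept in 185 of 196 ranked pairs; one reaction energy alone shifts by 1.7 kcal/mol in the median, at least double the 0.4 kcal/mol of a difference; what is measured is the change of medium, not the error of the continuum model.

This pair's own difference changes by 1.0 kcal/mol between the two settings, within the rule's 1.0 kcal/mol; the isopropyl member stays the lower member, in the gas phase and in the conductor-like model of acetonitrile.

How often such an estimate holds was counted on some computed cases of the class; for further cases it may hold less often.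

B3LYP-D3(BJ)/def2-SVP puts the gas-phase reaction energies too high: on the same geometries ωB97M-V/def2-TZVP gives +16.0 kcal/mol for the 2-furyl member and +14.3 kcal/mol for the isopropyl member. In acetonitrile, by the same solvent shifts as above, they become +17.2 kcal/mol for the 2-furyl member and +16.5 kcal/mol for the isopropyl member, so there the two reaction energies are too close to rank.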